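`Cc1oc(N)[n:5][cH:7]1`

Three atoms make up the ring in which everything happens at the saddle point: N5, H7 and C7. In the starting oxazole `Cc1oc(N)[n:5][cH:7]1` the ring nitrogen N5 sits next to the ring carbon C7, and C7 carries H7. N5 has no hydrogen of its own. The step moves H7 across to the neighbouring atom. The C7-H7 bond breaks and the N5-H7 bond forms. Nothing else in the drawing changes its partners: the methyl group, the amino group and the ring oxygen stay where they are.

The product `Cc1[o+]c(N)[nH:5][c-:7]1` is drawn with formal charges. C7, stripped of its hydrogen, carries a minus sign, and the ring oxygen carries a plus sign, while N5 now holds the former H7. A neutral ring has been turned into one with separated charges.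

Two questions come out of this for somebody who reads such a result in a paper. How high is the climb for a hydrogen that hops between two adjacent ring atoms? And how much does that height depend on the method that is chosen to evaluate it?

A convention comes first: the level is B3LYP-D3(BJ)/def2-SVP in the gas phase and the energies are given in electronic energy, unless something else is named; a barrier is counted from the minimum at the reactant end of the path. The saddle point and the two minima beside it were optimised there, and every other method only re-evaluates the energy on those structures.

For the height of the climb across the methods, with the saddle point and the minima on both sides kept as optimised at B3LYP-D3(BJ)/def2-SVP, the barrier in electronic energy above the minimum at the reactant end of the path in the gas phase comes to 88.7 kcal/mol at B3LYP/def2-SVP, 88.9 kcal/mol at M06-2X/def2-TZVP, 88.1 kcal/mol at ωB97M-V/def2-TZVP and 88.7 kcal/mol at B3LYP-D3(BJ)/def2-SVP.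

What does the product with its separated charges cost against the starting ring? The calculation gives a reaction energy of 49.2 kcal/mol in electronic energy between the minima at the two ends of the path at B3LYP-D3(BJ)/def2-SVP in the gas phase.

Next comes the part played by the dispersion correction: at B3LYP-D3(BJ)/def2-SVP, in electronic energy, the D3(BJ) dispersion term moves the barrier, counted from the minimum at the reactant end of the path, by 0.0 kcal/mol, which counts as about the same.

Then the functional and the basis set are changed, one method at a time. For the one, going from B3LYP-D3(BJ)/def2-SVP to M06-2X/def2-TZVP//B3LYP-D3(BJ)/def2-SVP, in electronic energy in the gas phase, moves the barrier, counted from the minimum at the reactant end of the path, by 0.2 kcal/mol, which counts as about the same. There the calculation gives a reaction energy of 49.3 kcal/mol in electronic energy between the minima at the two ends of the path at M06-2X/def2-TZVP//B3LYP-D3(BJ)/def2-SVP in the gas phase.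

For the other, going from B3LYP-D3(BJ)/def2-SVP to ωB97M-V/def2-TZVP//B3LYP-D3(BJ)/def2-SVP, in electronic energy in the gas phase, moves the barrier, counted from the minimum at the reactant end of the path, by 0.5 kcal/mol, which counts as about the same. For the cost of the product the calculation gives a reaction energy of 48.2 kcal/mol in electronic energy between the minima at the two ends of the path at ωB97M-V/def2-TZVP//B3LYP-D3(BJ)/def2-SVP in the gas phase.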